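Note to self, start with what hangs on the reacting atoms in `CS[C:1]([O:8][CH2:2][CH:6]=[CH2:3])=[S:4]`: C1 bears a methylthio group, a double bond to S4 and a single bond to O8, and O8 carries an allyl group through its methylene end C2, with C6 and the terminal methylene C3 as the alkene. The step as drawn: `CS[C:1]([O:8][CH2:2][CH:6]=[CH2:3])=[S:4]>>CS[C:1](=[O:8])[S:4][CH2:3][CH:6]=[CH2:2]`. As drawn, from left to right, this step is a concerted [3,3] rearrangement of an O-allylic thiono compound to the S-allylic thiolo compound. S4-C3 forms, tying the sulfur to the alkene end of the allyl group, and O8-C2 breaks. C1-O8 rises to a double bond and S4-C1 drops to a single bond; C2-C6 rises to a double bond and C6-C3 drops to a single bond. New in the product: a carbonyl at C1 between two sulfur atoms, and an allyl group on S4 through C3, with C2 as its terminal methylene. Counted from the reactant at its lowest located minimum: electronic energies, gas phase, geometries from B3LYP-D3(BJ)/def2-SVP throughout. The path computed for this step runs through the boat saddle point. 32.6 kcal/mol at M06-2X/def2-TZVP, 31.3 kcal/mol at ωB97M-V/def2-TZVP: this step's barrier moves by -1.3 kcal/mol between the two. In its class, 201 steps computed alike, the same change comes to -1.1 kcal/mol in the median and to between -1.5 kcal/mol and -0.6 kcal/mol in eight of ten: this step lies inside that span. For a next step computed alike expect the barrier at ωB97M-V/def2-TZVP within 0.5 kcal/mol of its barrier at M06-2X/def2-TZVP plus the class's median: the sum lay that near in eight of ten or more of the steps counted. Taken as it is, this step's barrier at M06-2X/def2-TZVP misses the one at ωB97M-V/def2-TZVP by 1.3 kcal/mol; adding the median gives 31.5 kcal/mol and leaves 0.2 kcal/mol: within the allowance. This step belongs to the 201 steps counted.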